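`O=[C:8]1[CH:2]=[CH:6][C:7]1(O)O`

What happens to the four-membered ring of this molecule in this step, and how high is its barrier?

All the bonds that change lie in one ring, that of C8, C2, C6 and C7: `O=[C:8]1[CH:2]=[CH:6][C:7]1(O)O>>O=[C:8]=[CH:2][CH:6]=[C:7](O)O`. The class of this step gathers steps that start from one molecule, drawn from a public data set and recomputed at one level, in each of which, as here, a carbon-carbon bond breaks, two carbon-carbon single bonds become double bonds and a carbon-carbon double bond becomes a single bond. Membership goes by the changing bonds and by which of them share an atom, not by what else the molecule bears; the largest member has 10 non-hydrogen atoms.

On the left stands a cyclobutenone, a four-membered carbon ring. C8 is the carbonyl carbon and bears its oxygen by a double bond. Beside it, C2 carries one hydrogen and is joined by the ring's double bond to C6, which also carries one hydrogen. C7 stands between C6 and C8 and bears two hydroxyl groups.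

C7-C8 breaks, the single bond joining the carbonyl carbon to the carbon with the two hydroxyl groups. C7-C6 rises to a double bond, C6-C2 drops to a single bond, and C8-C2 rises to a double bond. At the saddle point these four reacting atoms form a ring of four atoms. The product is an open chain: at one end a ketene, where C8 now bears its oxygen and C2 by two double bonds, and at the other end a diol, where C7 bears its two hydroxyl groups and a new double bond to C6.

Both barriers count from the minimum at the reactant end of the path, at B3LYP-D3(BJ)/def2-SVP, with geometries and harmonic frequencies of that level, as an ideal gas at 298.15 K and 1 atm; in this class one molecule passes through the saddle point. Zero-point energy, thermal enthalpy and entropy all change on the way up; the first two changes, and minus the temperature times the third, make the electronic barrier a free energy of activation. The electronic barrier of this step, 28.1 kcal/mol, becomes 26.3 kcal/mol in free energy: the correction amounts to -1.8 kcal/mol. -0.3 kcal/mol is the entropy term by itself: translation and nearly all rotation of the single molecule carry through to the saddle point unchanged. The class is counted over 35 steps: their median correction is -1.6 kcal/mol, and four in five of them fall between -2.6 kcal/mol and -1.0 kcal/mol; the step told here lies inside that range. With only the electronic barrier of a further step in hand: take off 1.6 kcal/mol, keep 1.0 kcal/mol as margin; at least four of five counted steps lay inside. Tried on this step: 28.1 kcal/mol with 1.6 kcal/mol taken off comes to 26.5 kcal/mol; the calculation gives 26.3 kcal/mol: 0.2 kcal/mol off, inside the margin.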